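`Br[c:8]1[cH:7][cH:4]o[cH:9]1.CC1(C)CC(C)(C)[C:2]1=[S:1]`

Which bonds have to be made and broken at C2, C4, C9 and S1 in `Br[c:8]1[cH:7][cH:4]o[cH:9]1.CC1(C)CC(C)(C)[C:2]1=[S:1]>>CC1(C)CC(C)(C)[C:2]12[C@H:4]1O[C@H:9]([C:8](Br)=[CH:7]1)[S:1]2`?

As drawn, from left to right, this step is a hetero-Diels-Alder reaction of a diene with a thiocarbonyl compound.

What are the two molecules on the left? The diene is `Br[c:8]1[cH:7][cH:4]o[cH:9]1`, a furan with a bromine on C8. Its five-membered ring holds one oxygen, and C4 and C9, the two ends of the diene, are the ring carbons bonded to that oxygen; each carries one hydrogen. The partner is `CC1(C)CC(C)(C)[C:2]1=[S:1]`, a four-membered carbon ring in which C2 carries S1 through a double bond. The two ring carbons bonded to C2 each bear two methyl groups.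

What is new on the right? Two bonds form, C4-C2 and C9-S1, each joining one end of the diene to one atom of the thiocarbonyl group.

What is gone? No bond breaks outright, and neither molecule loses an atom. C2-S1 drops to a single bond. In the furan ring, C4-C7 and C8-C9 drop to single bonds, and C7-C8 rises to a double bond.

What stands on the product side? It is one molecule, `CC1(C)CC(C)(C)[C:2]12[C@H:4]1O[C@H:9]([C:8](Br)=[CH:7]1)[S:1]2`. A new six-membered ring runs through C2, S1, C9, C8, C7 and C4, and the ring oxygen bridges C4 and C9. C2 is a spiro centre, shared by this ring and the four-membered carbon ring. C4 and C9 are drawn as stereocentres, each with one hydrogen.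

Both reaction energies are differences between the separate, relaxed molecules of the two sides, product side less reactant side; the class is one in which two molecules become one; everything here is at B3LYP-D3(BJ)/def2-SVP in the gas phase, the geometries and harmonic frequencies too.

The electronic reaction energy of this step, -5.8 kcal/mol, becomes -2.7 kcal/mol with zero-point energy: the correction amounts to +3.1 kcal/mol.

The correction is a change in zero-point energy, the energy that every vibration keeps even at absolute zero: two molecules end as one, so free motion has turned into further vibrations, and the product side holds more zero-point energy.

Over 30,156 computed steps of every class in which two molecules become one (up to 28 non-hydrogen atoms), +4.5 kcal/mol is the median correction, and from +3.4 kcal/mol to +5.6 kcal/mol lie four in five; without a class to go by, the rule by the count of molecules gives the estimate: the electronic reaction energy plus 4.5 kcal/mol, with a margin of 1.1 kcal/mol. That count is mostly of cycloadditions, though, and a whole class of any kind can lie outside its margin.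

In this class by itself 160 steps are counted: a median correction of +3.9 kcal/mol, with four in five from +3.1 kcal/mol to +4.7 kcal/mol; the step told here stands at the lower end of that range.

The class's own rule puts the reaction energy with zero-point energy of a further step of the class at its electronic reaction energy plus 3.9 kcal/mol, margin 0.8 kcal/mol, and at least four in five of the counted corrections lie that near the median; it is the correction's spread that the margin measures: how accurate the reaction energy is at this level is another matter.

The rule by the count of molecules, worked on this step, gives -1.3 kcal/mol where the calculation has -2.7 kcal/mol: 1.4 kcal/mol apart, outside that rule's margin of 1.1 kcal/mol.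

With the class's median instead, -5.8 kcal/mol plus 3.9 kcal/mol makes -1.9 kcal/mol, 0.8 kcal/mol away from the computed -2.7 kcal/mol, inside the class's margin of 0.8 kcal/mol; of the two the class's rule lands nearer.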